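We have the substrate on the board, `CCC1(C[N:2](C1)[C@@H]1C=C(C(O)=O)C[C@@H]([C@H]1NC(C)=O)N)CC`. In it, a four-membered ring carries two ethyl groups on one carbon. N2 belongs to that ring, between two methylene carbons, and its third bond goes to a cyclohexene carbon, with an acetamido group on the ring carbon next door. Now the two partners, `[Br:7][CH2:3]C=C` and `C[CH2:3][Br:7]`. Each has Br7 on a methylene carbon, C3. In both members N2-C3 forms and C3-Br7 breaks. In the product N2 carries four bonds to carbon and a positive charge, beside a bromide ion. Each step is a displacement of halide from an alkyl halide by a tertiary amine.

What we have changed sits right beside C3. In the allyl bromide its neighbour is a carbon of a carbon-carbon double bond; in the bromoethane its neighbour is a methyl group. The substrate stays as drawn, and so does Br7. What does that one neighbour do to the barrier? And what do the two bonds at C3 look like at each transition state?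

We write up the setting: gas-phase electronic energy, with barriers measured from the two partners' complex, unless noted. Both energies and geometries were computed with OrbMol v2 (a neural network potential). The calculation then has it that from the bromoethane member to the allyl bromide member the barrier goes down by 5.7 kcal/mol, from 34.3 kcal/mol to 28.6 kcal/mol. The barrier is that of a single initial conformer.

Now we put the two transition states side by side. The neighbour we swapped stands on C3, and C3 is the atom shared by both changing bonds. We take the bond to nitrogen, then the bond to bromine. On the nitrogen side of C3, N2-C3 at the transition state of the allyl bromide member, 2.03 Å, is shorter than that bond at the transition state of the bromoethane member, 2.07 Å. Across C3, on the bromine side, C3-Br7 at the transition state of the allyl bromide member, 2.59 Å, is longer than that bond at the transition state of the bromoethane member, 2.55 Å. The potential stands in for ωB97M-V in def2-TZVPD.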